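Take `C[C:6]#[CH:5].[H]/N=[CH:1]/[CH2:9]N>>C[CH:6]=[CH2:5].N=[C:1]=[CH:9]N`. What sits on the reacting atoms? In the alkyne, C6 carries the methyl group and C5, the terminal carbon, carries a hydrogen of its own. In the other partner, C1 is doubly bonded to nitrogen and holds H1, while C9 beside it carries an amino group and holds H9.

What has to change? Reading the two sides against each other, H9 passes from C9 to C6 and H1 passes from C1 to C5, in the same step. So C6-H9 and C5-H1 form, while H9-C9 and H1-C1 break. C6-C5 is drawn triple on the left and double on the right; C9-C1 is drawn single on the left and double on the right. At the saddle point the reacting atoms form a ring of six atoms: C6, H9, C9, C1, H1 and C5.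

Before any number can be weighed, its origin has to be known. The saddle point and the minima on both sides were optimised at B3LYP-D3(BJ)/def2-SVP in the gas phase; B3LYP/def2-SVP and M06-2X/def2-TZVP are single points on those geometries. Two questions stay open: how far does the barrier differ from level to level, and how high is it at each? Unless something else is named, an energy here is an electronic energy at B3LYP-D3(BJ)/def2-SVP in the gas phase, and a barrier is counted from the separated molecules.

What does B3LYP/def2-SVP do to the barrier? Set against B3LYP-D3(BJ)/def2-SVP, B3LYP/def2-SVP//B3LYP-D3(BJ)/def2-SVP raises the barrier, counted from the separated molecules, by 4.1 kcal/mol, both in electronic energy in the gas phase. And what does M06-2X/def2-TZVP do, with another functional and another basis set? Set against B3LYP-D3(BJ)/def2-SVP, M06-2X/def2-TZVP//B3LYP-D3(BJ)/def2-SVP raises the barrier, counted from the separated molecules, by 12.1 kcal/mol, both in electronic energy in the gas phase.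

A shift still leaves the second question open: what are the barriers themselves? The barrier in electronic energy above the separated molecules in the gas phase, always with the saddle point and the minima on both sides as optimised at B3LYP-D3(BJ)/def2-SVP, comes to 50.6 kcal/mol at B3LYP-D3(BJ)/def2-SVP, 54.8 kcal/mol at B3LYP/def2-SVP and 62.8 kcal/mol at M06-2X/def2-TZVP.

One quantity remains to be checked, the energy of the two sides of the equation. For the reaction itself, the calculation places a -5.9 kcal/mol reaction energy in electronic energy between the separate, relaxed molecules of the two sides at B3LYP-D3(BJ)/def2-SVP in the gas phase. Next comes a -6.1 kcal/mol reaction energy in electronic energy between the separate, relaxed molecules of the two sides at B3LYP/def2-SVP//B3LYP-D3(BJ)/def2-SVP in the gas phase. The remaining single point gives a -1.9 kcal/mol reaction energy in electronic energy between the separate, relaxed molecules of the two sides at M06-2X/def2-TZVP//B3LYP-D3(BJ)/def2-SVP in the gas phase.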